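`c12cc[cH:12][c:10]([c:2]2[cH:3]ncc1)-[n:4]1[c:5](-[c:6]2ccc(-c3ccccc3)c[cH:8]2)[n:7]n[c:11]1[CH2:9]C`

Start with the rings: a triazole and an isoquinoline, joined by a single bond from N4 of the triazole to C10 in the benzo ring of the isoquinoline. The triazole also carries an ethyl group on C11 and a biphenyl group on C5. Here is the drawing.

`c12cc[cH:12][c:10]([c:2]2[cH:3]ncc1)-[n:4]1[c:5](-[c:6]2ccc(-c3ccccc3)c[cH:8]2)[n:7]n[c:11]1[CH2:9]C`

The part that moves is the bond N4-C10. What happens along it? The step is the passage of two linked aromatic rings through a common plane. What flanks the bond? Around N4-C10, C2 belongs to a fused ring, C12 bears a hydrogen, C11 bears a methylene carbon and C5 bears an aryl ring. Going through the plane brings C11 past C12 and C5 past C2. A neural network potential named OrbMol v2 produced both geometries and energies.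

A forecaster studied the drawing and the motion and reasoned in stages. Both triazole carbons beside N4 carried substituents, and the forecaster therefore placed the two ring systems almost at right angles at the start, with a little give from a weak face-to-face contact between the aryl on C5 and the isoquinoline. In the passage, the forecaster judged the worst contact to lie between that aryl and H3, and pictured the aryl turning to present its face to H3, still under strong compression. On the other side, the forecaster had the ethyl methylene meet H12, with H9 pointing inward and the methyl out of the plane, a milder but still costly contact. The five-membered ring splayed its substituents outward, which the forecaster took to ease the barrier against a six-membered analogue, and bending at N4 and C10 with buckling of the isoquinoline offered further relief. With both sides pressed at once, the forecaster still called the barrier high.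

Now follow the calculation. How far do the rings turn? The angle between the two ring planes goes from about 70° at the start to 17° at the saddle and to about 70° at the end. The forecast of 80° for the twist at the start was about 10° too wide. The dihedral angle C11-N4-C10-C2 measures 166° at the saddle point. N4-C10 stands at 1.44 Å at the transition state, against 1.42 Å at the start and 1.42 Å at the end. What happens at the two contacts? Where C11 passes C12, the nearest approach is H9···H12 at 1.90 Å; where C5 passes C2, C6···H3 closes to 2.19 Å in the transition state. The group joined through C5-C6 turns as well.

How tall is the barrier? Numbers mean gas-phase electronic energy, measured from the first minimum. The path passes through a saddle point 29.4 kcal/mol above the start. The path was traced from one starting conformer. How did the forecast fare? On the barrier the forecaster said 26.0 kcal/mol, which is 3.4 kcal/mol too low. The potential imitates ωB97M-V with def2-TZVPD. How do the two ends compare? End minus start comes to 0.1 kcal/mol, and the two count as level. What about the other passage? The passage with C11 facing C2 was not computed.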